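`C[C@@H:2]([O:9]O)[C:7](N)(N)[OH:5]`

Bonds to make and break, by label: C7-O9, C2-O5, C7-O5 and C2-O9, all four in `C[C@@H:2]([O:9]O)[C:7](N)(N)[OH:5]>>C[C@H:2]([OH:5])[C:7](N)(N)[O:9]O`. Two carbon-oxygen bonds form and two carbon-oxygen bonds break: this pattern the step shares with the other members of its class, steps that start from one molecule, all from two public data sets, all recomputed at one level. Membership goes by the changing bonds and by which of them share an atom, not by what else the molecule bears; the largest member has 9 non-hydrogen atoms.

Note to self, the reactant: one neutral open chain of three carbons, namely a methyl carbon, C2 and C7. C2 is a stereocentre and bears the methyl group, one hydrogen, C7 and O9. O9 is the inner oxygen of a hydroperoxy group; the outer oxygen carries the hydrogen. C7 has no hydrogen: besides C2 it bears two amino groups and the hydroxyl oxygen O5. C2 and C7 are directly bonded, so the two oxygen groups stand on neighbouring carbons. At C2, C2-O9 breaks and C2-O5 forms; at C7, C7-O5 breaks and C7-O9 forms. At the saddle point the reacting atoms C2, O9, C7 and O5 form a ring of four atoms. New in the product: C2 bears a hydroxyl group through O5, and C7 bears the hydroperoxy group through O9. In the product's drawing C2 has the opposite stereo mark, with its neighbours written in the same order.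

The two barriers are taken from the minimum at the reactant end of the path; one level serves throughout, B3LYP-D3(BJ)/def2-SVP in the gas phase, for geometries and harmonic frequencies too; in this class one molecule passes through the saddle point. No vibration is ever at rest; what all of them keep at absolute zero is the zero-point energy, and its change enters the barrier. This step's barrier goes from 61.1 kcal/mol in electronic energy to 58.1 kcal/mol with zero-point energy: by -3.0 kcal/mol. Over 127 counted steps of the class: a median correction of -3.4 kcal/mol, -4.2 kcal/mol to -2.8 kcal/mol for four in five; this step's correction lies inside that range. On a further step of the class take 3.4 kcal/mol off the electronic barrier and keep a margin of 0.8 kcal/mol: that held in at least four of five counted steps. Here: 57.7 kcal/mol with the median correction, 58.1 kcal/mol by the calculation: 0.4 kcal/mol apart, inside the margin.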